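I start at the reactant end, with nothing changed yet. Two molecules lie side by side. One is `CC/[CH:2]=[N+:6](/C)[O-:9]`. The other is `NC(=O)[CH:1]=[CH2:8]`. I read the atoms off one by one. C2 is doubly bonded to N6. N6 bears a methyl group, a formal positive charge, and O9. O9 bears the formal negative charge. C2 also bears the ethyl group. In the second molecule, C1 is doubly bonded to C8. C1 bears the primary amide group. C8 is a methylene end.

Now the product, `CC[C@H:2]1[N:6](C)[O:9][C@@H:1](C(N)=O)[CH2:8]1`. It is a five-membered ring. I go round it: C2, N6, O9, C1, C8, back to C2. I list what that takes. C2-C8 forms. O9-C1 forms. C2-N6 drops to a single bond. C8-C1 drops to a single bond. The shape at the transition state is exo, with the amide carbonyl group s-cis to the reacting C8-C1 double bond. I take these words as given and move on.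

My questions are these. Where along the path does the transition state lie? How high is it? How far has each new bond come at the two ends of the stretch? Does the path run in one stage or in two?

I need conventions for the numbers. On energies, the level is B3LYP-D3(BJ)/def2-SVP in the gas phase and the energies are given in electronic energy, unless something else is named; a barrier is counted from the complex of the two partners. On bonding, by bond order is meant the Wiberg bond order in the IAO basis.

I look at the two gaps that have to close, near the start of the stretch. In the calculation, at 3% of the stretch of the path in which the bonds change the electronic energy at B3LYP-D3(BJ)/def2-SVP in the gas phase is 6.5 kcal/mol above the complex of the two partners, with C2-C8 at 2.74 Å (bond order 0.06), O9-C1 at 2.63 Å (0.05).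

Next I look for the top. I ask where it stands in the stretch. Computed along the path, the transition state lies at 49% of the stretch of the path in which the bonds change. I also want a verdict on its position from the bonds themselves. Here, judged by how far the bond changes have come, the transition state is early.

Now the two new bonds, each by its own midpoint. For the carbon-carbon bond, C2-C8 reaches half of its change at 52% of the stretch of the path in which the bonds change. For the bond from oxygen, O9-C1 reaches half of its change at 64% of that stretch. On the number of stages, the path runs in one stage.

Then the height. The saddle point stands at a barrier of 15.7 kcal/mol in electronic energy above the complex of the two partners at B3LYP-D3(BJ)/def2-SVP in the gas phase. On the same geometry, a second level yields a barrier of 18.0 kcal/mol in electronic energy above the complex of the two partners at ωB97M-V/def2-TZVP//B3LYP-D3(BJ)/def2-SVP in the gas phase.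

What remains is the product end. I look at the same two contacts again, now as ring bonds. In the optimised path, at 98% of the stretch of the path in which the bonds change the electronic energy at B3LYP-D3(BJ)/def2-SVP in the gas phase is 10.9 kcal/mol below the complex of the two partners, with C2-C8 at 1.57 Å (bond order 0.95), O9-C1 at 1.59 Å (0.85).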